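Trace the step `C/[N+:3]([O-:1])=[CH:7]/c1ccccc1Cl.C[C:2]1=[CH:5]C1>>C[N:3]1[O:1][C@@H:5]2C[C@:2]2(C)[C@H:7]1c1ccccc1Cl` from its reactant end to its product end and state how its bonds change.

At the reactant end stand `C/[N+:3]([O-:1])=[CH:7]/c1ccccc1Cl` and `C[C:2]1=[CH:5]C1`. In the first molecule, N3 carries a methyl group and the positive formal charge, O1 carries the negative formal charge, and N3 is doubly bonded to C7, which bears the chlorophenyl group and one hydrogen. The second molecule is a three-membered ring with a methyl group on it. That methyl group stands on C2, C2 is doubly bonded to C5, and a methylene group links the two. As drawn, from left to right, this step is a 1,3-dipolar cycloaddition of a nitrone to an alkene. The ring that holds the reacting double bond sits under the dipole's middle atom, and the group on that ring's reacting carbon points away from that atom.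

Two bonds form, C7-C2 and O1-C5. C7-N3 drops to a single bond, and C2-C5 drops to a single bond. The product `C[N:3]1[O:1][C@@H:5]2C[C@:2]2(C)[C@H:7]1c1ccccc1Cl` holds N3, O1, C5, C2 and C7 in one new ring, with the methyl group still on N3 and the chlorophenyl group still on C7. C5 and C2 stay bonded to each other and to the methylene group, and the methyl group on C2 stays there too.

The path itself comes next. Unless something else is named, an energy here is an electronic energy at B3LYP-D3(BJ)/def2-SVP in the gas phase and a barrier is counted from the complex of the two partners. The bond orders are of Wiberg's kind, in the IAO basis. The atoms to watch are C7 and C2, and O1 and C5: at 2% of the stretch of the path in which the bonds change, the electronic energy at B3LYP-D3(BJ)/def2-SVP in the gas phase is 6.4 kcal/mol above the complex of the two partners, with C7-C2 at 2.81 Å (bond order 0.04), O1-C5 at 2.49 Å (0.07).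

Where does the transition state lie? The transition state lies at 43% of the stretch of the path in which the bonds change. How high does it stand? The calculation gives a barrier of 15.0 kcal/mol at B3LYP-D3(BJ)/def2-SVP in the gas phase, in electronic energy, above the complex of the two partners. Beside it stands a barrier of 17.8 kcal/mol at ωB97M-V/def2-TZVP//B3LYP-D3(BJ)/def2-SVP in the gas phase, in electronic energy, above the complex of the two partners.

How far have the two forming bonds come at that saddle point? Early or late is judged here by the bond orders: on average the two forming bonds have come 33% of their way at the transition state (early under 40%, late over 60%), which makes it early; the place on the way, in per cent of the stretch, is a second measure. Does one of them stand ahead of the other there? At the transition state, O1-C5 and C7-C2 are about equally far along.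

Do C7-C2 and O1-C5 change together or one after the other? Along the path O1-C5 and C7-C2 change together. Bond by bond, C7-C2 reaches half of its change at 57% of the stretch of the path in which the bonds change, and O1-C5 reaches half of its change at 55% of that stretch. Seen as a whole, the path runs in one stage.

The bonds to read once more are C7-C2 and O1-C5: at 51% of the stretch of the path in which the bonds change, the electronic energy at B3LYP-D3(BJ)/def2-SVP in the gas phase is 14.2 kcal/mol above the complex of the two partners, with C7-C2 at 2.21 Å (bond order 0.39), O1-C5 at 1.99 Å (0.44). The point at 51% of that stretch is not the path's end: its energy stands 50.2 kcal/mol above the minimum at the product end of the path. The whole step carries a -36.0 kcal/mol reaction energy at B3LYP-D3(BJ)/def2-SVP in the gas phase, in electronic energy, between the minima at the two ends of the path.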